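Which bonds are new and which are gone on the product side of `N#CC[C:1](CC#N)=[O+:5][O-:4].C[OH:3]>>C[O:3][C:1](CC#N)(CC#N)[O:5][OH:4]`, and how many molecules stand on each side? In `N#CC[C:1](CC#N)=[O+:5][O-:4]`, C1 carries two identical cyanomethyl groups, each a methylene carbon with a cyano group at its end. C1 is also joined by a double bond to O5, which is drawn with a positive formal charge, and O5 is bonded to the terminal oxygen O4, which is drawn with a negative formal charge. The partner `C[OH:3]` is methanol, in which O3 bears a methyl group and H3. As drawn, from left to right, this step is an addition of the O-H bond of a single water or alcohol molecule across a carbonyl oxide, computed in the gas phase. The left side holds two molecules and the right side holds one, the product `C[O:3][C:1](CC#N)(CC#N)[O:5][OH:4]`. Two bonds form and one breaks. C1-O3 forms, joining the methanol oxygen to the central carbon of the carbonyl oxide, and O3 becomes the oxygen of a methoxy group on C1. O3-H3 breaks. O4-H3 forms, and the terminal oxygen becomes the end of a hydroperoxy group on C1. C1-O5 drops to a single bond. C1 has three neighbours on the left and four on the right, all joined by single bonds. The product is drawn with no formal charges. Throughout this class two molecules become one; the two reaction energies told here are taken between the separate, relaxed molecules of the two sides, as the product side's energy less the reactant side's; the geometries, the harmonic frequencies and the energies all come from one level, B3LYP-D3(BJ)/def2-SVP in the gas phase. In electronic energy the reaction energy is -52.3 kcal/mol, with zero-point energy -48.9 kcal/mol: this step's correction comes to +3.4 kcal/mol. Every vibration keeps some energy even at absolute zero, its zero-point energy; one molecule made from two has more vibrations than the two had together. For the 22,029 computed steps of whatever class in which two molecules become one, the largest with 28 non-hydrogen atoms, the corrections centre on a median of +4.5 kcal/mol, with four in five between +3.4 kcal/mol and +5.6 kcal/mol; for a step whose class is not counted, that gives: electronic reaction energy plus 4.5 kcal/mol, margin 1.1 kcal/mol. That count is mostly of cycloadditions, though, and a whole class of any kind can lie outside its margin. In this one class 95 steps are counted: median correction +3.7 kcal/mol, four fifths of them between +2.9 kcal/mol and +4.9 kcal/mol; this step's own correction lies inside that range. To estimate the reaction energy with zero-point energy of a further step of this class, add 3.7 kcal/mol to its electronic reaction energy and allow 1.2 kcal/mol, as far as that range reaches from the median; the margins told here describe the correction's spread, not the reaction energy's accuracy. On this step, by the count of molecules alone, -52.3 kcal/mol plus 4.5 kcal/mol gives -47.8 kcal/mol, 1.1 kcal/mol from the computed -48.9 kcal/mol: inside the count's margin of 1.1 kcal/mol. The class's rule yields -52.3 kcal/mol plus 3.7 kcal/mol, that is -48.6 kcal/mol, and leaves 0.3 kcal/mol to the computed -48.9 kcal/mol: inside the class's margin of 1.2 kcal/mol; here the class's rule comes nearer.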